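`C=[CH:9][N:5](N)[C:6](C)=O`

Which bonds have to be made and broken at C6, H9, C9 and N5 in this reaction: `C=[CH:9][N:5](N)[C:6](C)=O>>C[CH:6]=O.C=[C:9]=[N:5]N`?

Sorted by what happens to the bonds, this step stands with steps that start from one molecule, from two public data sets, recomputed at one level, in which likewise a carbon-hydrogen bond forms, a carbon-hydrogen bond breaks, a carbon-nitrogen bond breaks and a carbon-nitrogen single bond becomes a double bond. Of a structure only the changing bonds, and which of them have an atom in common, decide on membership; 10 non-hydrogen atoms is the largest member's size.

What is the starting molecule? The reactant `C=[CH:9][N:5](N)[C:6](C)=O` is built round N5, an amide nitrogen that bears three groups: an amino group, a vinyl group attached through C9, and an acetyl group attached through C6. C6 is the carbonyl carbon, bonded to a methyl group, to oxygen and to N5. H9 is the one hydrogen on C9, and the other vinyl carbon is a methylene end.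

What has to change? C9-H9 breaks and N5-C6 breaks. C6-H9 forms, and N5-C9 rises to a double bond.

How are the reacting atoms arranged at the saddle point? C6, H9, C9 and N5 make a ring of four atoms there.

What comes out? Two molecules: `C[CH:6]=O`, acetaldehyde, in which C6 bears the former H9 in place of N5, and `C=[C:9]=[N:5]N`, a ketenimine, in which C9 carries two double bonds, one to the methylene carbon and one to N5.

Measured from the minimum at the reactant end of the path, the two barriers share one level, B3LYP-D3(BJ)/def2-SVP in the gas phase, which also gave geometries and harmonic frequencies; in this class one molecule passes through the saddle point. The zero-point energy is the vibrational energy left at absolute zero; the saddle point's share less the starting point's is added to the electronic barrier. The electronic barrier of this step, 95.7 kcal/mol, becomes 90.9 kcal/mol with zero-point energy: the correction amounts to -4.8 kcal/mol. Four in five of 83 counted steps of the class show a correction from -5.1 kcal/mol to -3.6 kcal/mol, median -4.1 kcal/mol; this step's correction lies inside that range. With 4.1 kcal/mol taken off, the electronic barrier met the barrier with zero-point energy within 1.0 kcal/mol in at least four of five counted steps; the same serves for a further step of the class. The rule's answer for this step is 91.6 kcal/mol, the calculated barrier 90.9 kcal/mol; they part by 0.7 kcal/mol: inside the margin.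

How often such an estimate holds was counted on some computed cases of the class; for further cases it may hold less often.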